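`c1[c:4](oc2c1cccc2)[NH:1][C:2]([c:3]1ccc(o1)[N+](=O)[O-])=[O:5]`

Start with the neighbours. C2 holds the carbonyl oxygen O5 and the nitrofuran ring through C3, while N1 holds H1 and the benzofuran ring through C4. Here is the molecule, with C2-N1 as the moving part:

`c1[c:4](oc2c1cccc2)[NH:1][C:2]([c:3]1ccc(o1)[N+](=O)[O-])=[O:5]`

The motion is a rotation around the bond from carbon to nitrogen in an N-aryl amide. What trades places as you go round? C4 and H1 trade places: C4 is on the side of O5 before the turn, H1 after the turn. Both energies and geometries were produced by OrbMol v2, a neural network potential.

A forecaster looked at this drawing and reasoned it through. The forecaster took the starting form for an ordinary secondary amide, well conjugated, with H1 resting near the furan ring oxygen in a weak attractive contact and the ring hydrogen beside C4 touching O5. After the turn those contacts were lost, and the benzofuran, now facing C3 and its furan ring, had to twist away, which cost conjugation and left the local dipoles less well aligned; the end was therefore placed clearly above the start, somewhat further than for a simple amide. The barrier was read as the price of breaking the donation of the nitrogen lone pair into the carbonyl. The aromatic group on N1 competed for that lone pair and lowered the price, but the electron-poor nitrofuran acyl side pulled harder and pushed it back up, and the electron-rich benzofuran seemed only a modest competitor. The stabilised start added a little more. At the transition state the lone pair was taken to stand perpendicular to the carbonyl system, and C2-N1 was expected to lose its partial double bond character and stretch towards a single bond between trigonal carbon and nitrogen.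

Now turn to the calculation. The potential mimics ωB97M-V/def2-TZVPD. Where does the axis go? C2-N1 measures 1.44 Å at the transition state, against 1.37 Å before the turn and 1.38 Å after the turn. The guess for the axis at the saddle point, 1.43 Å, turned out 0.01 Å too short. What about the bonds around C2? C2-O5 passes from 1.21 Å before the turn to 1.20 Å at the saddle point and to 1.21 Å after the turn. C2-C3 is 1.49 Å before the turn, 1.47 Å at the saddle point and 1.49 Å after the turn.

And the energies? Gas-phase electronic energy is meant, measured from the starting form. The turn meets a 13.4 kcal/mol barrier. The path started from one initial conformer. How did the forecast fare on that climb? For the barrier the guess stood at 16.0 kcal/mol, 2.6 kcal/mol too high. What separates the two minima? The second minimum sits 2.5 kcal/mol above the first, which leaves a barrier of 10.9 kcal/mol for the way back. The forecast of 4.5 kcal/mol for the end minus the start turned out 2.0 kcal/mol too high.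

What else moves on the way? N1-C4 turns as well on the way. The torsion O5-C2-N1-C4 passes from about 0° before the turn to -61° at the transition state and to about -165° after the turn. The dihedral angle O5-C2-N1-H1 reads 70° at the transition state, against about -175° before the turn and about 5° after the turn. And the shape at N1? The total of the bond angles around N1 is 360° before the turn, about 340° at the saddle and 360° after the turn. At the transition state both groups on N1 lean toward O5, one on each face of the carbonyl plane. Only one of the two ways over the top was computed.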